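What can be read off the drawing before any number is asked for? The reactant `C1COC([C:3](/[CH:4]=[CH:5]\[CH:6]=[CH2:1])=[CH2:9])O1` is a chain of six carbons, C9, C3, C4, C5, C6 and C1, with a methylene group at each end. C3 carries a dioxolane ring, a saturated five-membered ring with two oxygen atoms, attached through the carbon that lies between the oxygens. C4, C5 and C6 bear one hydrogen each. Across the C4 and C5 double bond, C3 and C6 are drawn on the same side. The product `C1COC([C:3]2=[CH:4][CH:5]=[CH:6][CH2:1][CH2:9]2)O1` is a six-membered carbon ring that still carries the dioxolane on C3.

Which bonds must change? C1-C9 forms, and that closes the ring. C6-C5 rises to a double bond, and C4-C3 rises to a double bond. C1-C6 drops to a single bond, C5-C4 drops to a single bond, and C3-C9 drops to a single bond.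

What would one expect from this alone? The forecaster reasoned that the two chain ends could meet without any prior isomerisation. It reasoned that the dioxolane group should neither help nor hamper the closure, so the barrier was expected to stay close to that of the unsubstituted triene. The forecaster argued that the new bond would still be long at the top while the double bonds would have shifted only in part, so the transition state should be central. It thought that bond making and bond shifting would be coupled in a single motion with no intermediate, so the path should run in one stage.

Before a point of the path can be read, two conventions have to be fixed. On energies, energies are given in electronic energy at B3LYP-D3(BJ)/def2-SVP in the gas phase, unless something else is named, and a barrier is counted from the minimum at the reactant end of the path. On the electronic measures, the charges are IAO charges and the bond orders are of Wiberg's kind, in the IAO basis.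

Where do the two methylene ends stand on the way up? In the calculation, 26% into the stretch of the path in which the bonds change, the electronic energy at B3LYP-D3(BJ)/def2-SVP in the gas phase stands at 14.8 kcal/mol above the minimum at the reactant end of the path; C1-C9 is 2.57 Å long (bond order 0.14).

Where on this stretch is the top? The computed path says that the transition state lies at 50% of the stretch of the path in which the bonds change. Concerning its position, the blind forecast that the transition state would be central holds: judged by how far the bond changes have come, the transition state is central.

How high is it? The climb comes out as a barrier in electronic energy above the minimum at the reactant end of the path at B3LYP-D3(BJ)/def2-SVP in the gas phase that comes to 20.4 kcal/mol. A single-point energy on the same geometries yields a barrier in electronic energy above the minimum at the reactant end of the path at ωB97M-V/def2-TZVP//B3LYP-D3(BJ)/def2-SVP in the gas phase that comes to 24.0 kcal/mol. As for the height, the blind forecast of 27.0 kcal/mol for the barrier in electronic energy above the minimum at the reactant end of the path at B3LYP-D3(BJ)/def2-SVP in the gas phase came out 6.6 kcal/mol too high.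

How far along is the new bond in its own change? By the bond orders, C1-C9 reaches half of its change at 55% of the stretch of the path in which the bonds change.

Is there any stop on the way? The blind forecast that the path would run in one stage holds: the path has a single stage.

What remains to look at is the ring bond near the product end, where 97% into the stretch of the path in which the bonds change, the electronic energy at B3LYP-D3(BJ)/def2-SVP in the gas phase stands at 6.8 kcal/mol below the minimum at the reactant end of the path; C1-C9 is 1.68 Å long (bond order 0.95).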